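`C=C/[CH:7]=[N+:3](\C)[CH2-:6].CO[C:2]#[C:4]C>>C=C[C@H:7]1[N:3](C)[CH2:6][C:4](C)=[C:2]1OC`

`C=C/[CH:7]=[N+:3](\C)[CH2-:6].C[C:4]#[C:2]C(F)(F)F>>C=C[C@H:7]1[N:3](C)[CH2:6][C:4](C)=[C:2]1C(F)(F)F`

The pair shown is made of two reactions of a single class: from left to right as drawn, a 1,3-dipolar cycloaddition of an azomethine ylide to an alkyne each time.

The one swap between the two drawings: C2 carries a methoxy group in the methoxy member and a trifluoromethyl group in the trifluoromethyl member. Left-hand side, both members: the same ylide, with N3 bearing a methyl group and the formal plus charge, C6 a methylene end with the formal minus charge, and C7 bearing a vinyl group and joined to N3 by a double bond; beside it the alkyne, with C2 triple-bonded to C4 and a methyl group on C4. Right-hand side: one neutral molecule, a five-membered ring of N3, C6, C4, C2 and C7. Two bonds form, C7-C2 and C6-C4. C7-N3 drops to a single bond. C2-C4, triple on the left, stands as a double bond in the ring. The formal charges are gone. The swapped group sits directly on C2, an atom whose bonds change, on both sides: on the left on an alkyne carbon, on the right on a ring carbon that holds the new C7-C2 bond and the double bond to C4. In the methoxy member its oxygen is the atom joined to C2; in the trifluoromethyl member its carbon is.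

What is compared throughout is the electronic reaction energy at B3LYP-D3(BJ)/def2-SVP; lower means more negative or less positive, and a lower member is named only where the two differ by more than 1.0 kcal/mol; in the solvent model no structure is relaxed again: reactants and products stand as optimised in the gas phase; either member's reaction energy is a difference between the separate, relaxed molecules of the two sides: right-hand side less left-hand side. The methoxy member's reaction energy in the gas phase amounts to -83.6 kcal/mol, the trifluoromethyl member's to -81.4 kcal/mol; the two differ by 2.2 kcal/mol, with the methoxy member the lower. Taken in a conductor-like polarizable continuum model of acetonitrile, the reaction energy is -79.0 kcal/mol in the methoxy member's case and -77.5 kcal/mol in the trifluoromethyl member's: the methoxy member is lower in reaction energy by 1.5 kcal/mol. The trifluoromethyl member's reaction energy less the methoxy member's equals the energy of an exchange on paper, in which the trifluoromethyl member's reaction runs forwards and the methoxy member's backwards. The shifts from the gas phase to the conductor-like model of acetonitrile are +4.6 kcal/mol (the methoxy member) and +3.9 kcal/mol (the trifluoromethyl member); with its sign, the difference is +2.2 kcal/mol before and +1.5 kcal/mol after the change, 0.7 kcal/mol apart. From 374 reactions of this class 545 pairs were formed and counted: the median shift of a reaction energy is 4.2 kcal/mol in size, the median change of a difference 0.8 kcal/mol; eight in ten differences change by 1.5 kcal/mol or less; a lower member can be named in the gas phase in 468 pairs: in the conductor-like model of acetonitrile the same member is lower in 444, the other in none, and the call is too close in 24; this pair was itself counted. If a further pair from the class is to be judged, the difference in the conductor-like model of acetonitrile can be put equal to the one in the gas phase, a rule that is off by 1.5 kcal/mol or less eight times out of ten; the ranking is kept in 444 of 468 ranked pairs; one reaction energy alone shifts by 4.2 kcal/mol in the median, at least double the 0.8 kcal/mol of a difference; whether the continuum model is right in itself, these counts do not say. The rule, applied to this pair, misses by 0.7 kcal/mol, within the 1.5 kcal/mol allowed; the methoxy member stays the lower member, in the gas phase and in the conductor-like model of acetonitrile.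

How often such an estimate holds was counted on some computed cases of the class; for further cases it may hold less often.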